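The drawing shows `CC[C:6]#[N+:8][O-:9].CSC1=CC(=O)[CH:5]=[CH:1]C1=O>>CC[C:6]1=[N:8][O:9][C@@H:1]2C(=O)C(SC)=CC(=O)[C@H:5]12`. An ethyl group sits on C6, which is bonded to N8, and N8 is bonded to O9. C5 and C1 are joined by a double bond, each carries one hydrogen, and each stands next to a ring carbonyl group. The methylthio group stands on the other double bond of the six-membered ring. Two bonds form, C6-C5 and O9-C1, and they close a new five-membered ring of C6, N8, O9, C1 and C5, while C5-C1 drops to a single bond and C6-N8 drops from a triple to a double bond.

As drawn, from left to right, this step is a 1,3-dipolar cycloaddition of a nitrile oxide to an alkene.

The forecaster reasoned that a carbonyl group stood next to both C5 and C1 and that the alkene was strongly electron-poor. It thought that the methylthio group should push electron density into the other half of the ring. It argued that the ethyl group on C6 was small and should neither block the approach nor change the electronics much. The forecaster judged that the dipole should find this alkene reactive. For the overall change, the forecaster reasoned that two pi bonds were traded for two sigma bonds and expected the step to run downhill. It thought that lost conjugation in the ring should temper that gain slightly.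

Now for the numbers: here the level is ωB97M-V/def2-TZVP//B3LYP-D3(BJ)/def2-SVP in the gas phase, energies are told in electronic energy and a barrier is measured from the separated molecules, save where something else is named. The calculation finds a barrier of 7.1 kcal/mol at ωB97M-V/def2-TZVP//B3LYP-D3(BJ)/def2-SVP in the gas phase, in electronic energy, above the separated molecules. As for the height of the climb, the blind forecast of 11.0 kcal/mol for the barrier in electronic energy above the separated molecules at ωB97M-V/def2-TZVP//B3LYP-D3(BJ)/def2-SVP in the gas phase lies 3.9 kcal/mol over the calculated value.

A chemist planning a reaction wants more than the bare electronic figure, so we go through the other kinds of energy in turn. With zero-point energy included, the climb stands at a barrier of 7.9 kcal/mol at ωB97M-V/def2-TZVP//B3LYP-D3(BJ)/def2-SVP in the gas phase, in electronic energy with zero-point energy, above the separated molecules. Enthalpy puts it at a barrier of 7.4 kcal/mol at ωB97M-V/def2-TZVP//B3LYP-D3(BJ)/def2-SVP in the gas phase, in enthalpy, above the separated molecules. The free energy of activation is the climb that sets the rate: the enthalpy of activation minus the temperature times the entropy of activation. Free energy, taken in the harmonic way, comes to a barrier of 21.0 kcal/mol at ωB97M-V/def2-TZVP//B3LYP-D3(BJ)/def2-SVP in the gas phase, in free energy (harmonic, 1 atm), above the separated molecules. Treating the low modes after Grimme gives a barrier of 21.9 kcal/mol at ωB97M-V/def2-TZVP//B3LYP-D3(BJ)/def2-SVP in the gas phase, in free energy (low modes after Grimme, 1 atm), above the separated molecules. Changing the standard state in the harmonic treatment gives a barrier of 19.1 kcal/mol at ωB97M-V/def2-TZVP//B3LYP-D3(BJ)/def2-SVP in the gas phase, in free energy (harmonic, 1 M), above the separated molecules. The same change with the Grimme treatment gives a barrier of 20.0 kcal/mol at ωB97M-V/def2-TZVP//B3LYP-D3(BJ)/def2-SVP in the gas phase, in free energy (low modes after Grimme, 1 M), above the separated molecules.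

All of these count from the separated molecules. The two partners can also sit in a complex, and that minimum is a starting point of its own. From there the calculation has a barrier of 15.7 kcal/mol at ωB97M-V/def2-TZVP//B3LYP-D3(BJ)/def2-SVP in the gas phase, in electronic energy, above the complex of the two partners. In free energy the same start gives a barrier of 17.1 kcal/mol at ωB97M-V/def2-TZVP//B3LYP-D3(BJ)/def2-SVP in the gas phase, in free energy (harmonic, 1 M), above the complex of the two partners.

The path ends with a -32.5 kcal/mol reaction energy at ωB97M-V/def2-TZVP//B3LYP-D3(BJ)/def2-SVP in the gas phase, in electronic energy, between the minima at the two ends of the path. Beside it stands a -23.1 kcal/mol reaction energy at B3LYP-D3(BJ)/def2-SVP in the gas phase, in electronic energy, between the minima at the two ends of the path. The two sides as separate molecules show a -41.1 kcal/mol reaction energy at ωB97M-V/def2-TZVP//B3LYP-D3(BJ)/def2-SVP in the gas phase, in electronic energy, between the separate, relaxed molecules of the two sides. The blind forecast of -38.0 kcal/mol for the reaction energy in electronic energy between the separate, relaxed molecules of the two sides at ωB97M-V/def2-TZVP//B3LYP-D3(BJ)/def2-SVP in the gas phase lies 3.1 kcal/mol over the calculated value.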